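Study notes on one step, read from the drawing first: `c1c(ccc(c1)C([O-])=O)N/N=C/c1[n+]([O-])c2ccccc2[n+]([O-:2])c1C.C[CH2:4][Br:6]>>c12c(cccc1)[n+](c(C)c(/C=N/Nc1ccc(cc1)C(=O)[O-])[n+]2[O-])[O:2][CH2:4]C.[Br-:6]`. O2 sits on a ring nitrogen, and the ring carbon next to that nitrogen carries a methyl group. The same ring holds a second nitrogen bearing an oxygen, and the ring carbon next to that one carries the hydrazone chain. The chain ends in a benzene ring with a carboxylate group. C4 is the methylene carbon of the bromoethane; it bears a methyl group and Br6. Two bonds change: O2-C4 forms and C4-Br6 breaks, and Br6 leaves as bromide. In kind, the step is a substitution of halide by an anion.

The forecaster reasoned that O2 would be a weak nucleophile because its lone pairs were delocalised into an electron-poor ring. It argued that the remote carboxylate should give the ring only a small push. The forecaster thought that charge would have to separate, with a positive ring forming as bromide departed. It judged that the negative carboxylate would offset part of that cost. It expected the methyl group on C4 to raise the barrier. The forecaster concluded that the product side would be uphill and charge-separated. It expected a late transition state, with a strongly stretched carbon-bromine bond and an oxygen-carbon bond short of its final length.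

Now the calculated pictures. For scale, the reactant side has C4-Br6 at 1.96 Å in the path's first minimum, and the product side has O2-C4 measuring 1.47 Å in the path's last minimum. The optimised transition state has O2-C4 of length 1.87 Å and C4-Br6 at 2.60 Å at the saddle point, alongside O2-C4-Br6 at 166° at the saddle. For the oxygen side, the blind forecast of 1.95 Å for O2-C4 at the transition state is 0.08 Å longer than the calculated value. The forecast of 2.50 Å for C4-Br6 is 0.10 Å shorter than the calculated value.

How far has each bond changed there? Wiberg bond orders and charges were computed with GFN2-xTB. The calculation gives a bond order of 0.49 for O2-C4 in the transition state and a bond order of 0.35 for C4-Br6. Which partner gives electrons? The substrate has given up charge at the saddle point, and the bromoethane has taken up charge at the saddle point.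

That leaves the height of the step. OrbMol v2 (a neural network potential) provided both geometries and energies. For what comes next, counting starts at the two partners' complex, with gas-phase free energy (low modes after Grimme, 298 K, 1 atm), save where noted. The computation shows a barrier of 28.5 kcal/mol. The blind guess of 31.0 kcal/mol for the barrier lies 2.5 kcal/mol over the calculated value. The barrier is that of one initial conformer. The potential was built to copy ωB97M-V/def2-TZVPD.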